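`CC=[C:6]=[O:3].C[C:9](Cl)=[C:2]=O`

Look first at what sits on the reacting atoms: C9 carries a methyl group and a chlorine, and its neighbour C2 carries an oxygen, while in the other ketene C6 is joined to O3 and to a carbon bearing a methyl group. Here is the step as drawn: `CC=[C:6]=[O:3].C[C:9](Cl)=[C:2]=O>>C/C=[C:6]1\[O:3][C:2](=O)[C@@:9]1(C)Cl`. The step drawn here, read from left to right, is a [2+2] cycloaddition of two ketenes to a 4-alkylidene beta-lactone (the diketene type).

Which bonds change? C9-C6 forms and C2-O3 forms, C9-C2 drops to a single bond and C6-O3 drops to a single bond. The product holds a four-membered ring, and one of its carbons bears both the chlorine and the methyl group.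

What would you expect from these structures? The forecaster reasoned that the chlorine would dampen the nucleophilicity of C9, which should push the barrier upward. The forecaster argued that the methyl group of the other ketene would slightly lower the electrophilicity of C6. A quaternary carbon in a four-membered ring should cost extra energy at the transition state. For the reaction energy, the forecaster reasoned that two cumulene pi bonds would be traded for two sigma bonds, so the step should run downhill. It thought that the four-membered ring and the lost conjugation would temper that gain.

How high is the climb, then? Unless something else is named, an energy here is an electronic energy at ωB97M-V/def2-TZVP on geometries from B3LYP-D3(BJ)/def2-SVP in the gas phase, and a barrier is counted from the separated molecules. Here the calculation arrives at a barrier in electronic energy above the separated molecules at ωB97M-V/def2-TZVP//B3LYP-D3(BJ)/def2-SVP in the gas phase that comes to 17.7 kcal/mol. The blind forecast of 28.0 kcal/mol for the barrier in electronic energy above the separated molecules at ωB97M-V/def2-TZVP//B3LYP-D3(BJ)/def2-SVP in the gas phase came out 10.3 kcal/mol too high.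

From where do you count? The two partners offer a second starting point. That second count gives a barrier in electronic energy above the complex of the two partners at ωB97M-V/def2-TZVP//B3LYP-D3(BJ)/def2-SVP in the gas phase that comes to 21.2 kcal/mol. How far apart do the two starting points lie for the method of the geometries? Counted from the complex of the two partners the barrier in electronic energy at B3LYP-D3(BJ)/def2-SVP in the gas phase is 5.5 kcal/mol higher than counted from the separated molecules. One caution: in a basis of this size each partner borrows the other's basis functions once the two are close, which lowers the complex and the transition state by a few kcal/mol against the separated molecules (basis-set superposition).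

Now keep the geometries and change the method. The barrier in electronic energy above the separated molecules in the gas phase, always with the saddle point and the minima on both sides as optimised at B3LYP-D3(BJ)/def2-SVP, comes to 14.6 kcal/mol at B3LYP-D3(BJ)/def2-SVP, 20.7 kcal/mol at B3LYP/6-31G(d), 12.3 kcal/mol at PBE0-D3(BJ)/def2-SVP, 18.6 kcal/mol at ωB97X-D/6-311+G(d,p) and 17.7 kcal/mol at ωB97M-V/def2-TZVP. Take the shifts one at a time. Set against B3LYP-D3(BJ)/def2-SVP, B3LYP/6-31G(d)//B3LYP-D3(BJ)/def2-SVP raises the barrier, counted from the separated molecules, by 6.1 kcal/mol, both in electronic energy in the gas phase. Then, set against B3LYP-D3(BJ)/def2-SVP, ωB97X-D/6-311+G(d,p)//B3LYP-D3(BJ)/def2-SVP raises the barrier, counted from the separated molecules, by 4.0 kcal/mol, both in electronic energy in the gas phase. Next, set against B3LYP-D3(BJ)/def2-SVP, PBE0-D3(BJ)/def2-SVP//B3LYP-D3(BJ)/def2-SVP lowers the barrier, counted from the separated molecules, by 2.2 kcal/mol, both in electronic energy in the gas phase.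

What does a surrounding medium do? Going from the gas phase to a conductor-like polarizable continuum model of acetonitrile at B3LYP-D3(BJ)/def2-SVP, in electronic energy, lowers the barrier, counted from the separated molecules, by 2.6 kcal/mol, and going from the gas phase to the SMD (solvation model based on density) continuum model of acetonitrile at B3LYP-D3(BJ)/def2-SVP, in electronic energy, lowers the barrier, counted from the separated molecules, by 2.3 kcal/mol. The second solvent comes next. Going from the gas phase to a conductor-like polarizable continuum model of toluene at B3LYP-D3(BJ)/def2-SVP, in electronic energy, lowers the barrier, counted from the separated molecules, by 1.3 kcal/mol, while going from the gas phase to the SMD (solvation model based on density) continuum model of toluene at B3LYP-D3(BJ)/def2-SVP, in electronic energy, moves the barrier, counted from the separated molecules, by 0.7 kcal/mol, which counts as about the same.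

Where does the step lead? It ends with a -33.1 kcal/mol reaction energy in electronic energy between the minima at the two ends of the path at ωB97M-V/def2-TZVP//B3LYP-D3(BJ)/def2-SVP in the gas phase. Beside it stands a -30.8 kcal/mol reaction energy in electronic energy between the minima at the two ends of the path at B3LYP-D3(BJ)/def2-SVP in the gas phase. The calculation also reports a -36.7 kcal/mol reaction energy in electronic energy between the separate, relaxed molecules of the two sides at ωB97M-V/def2-TZVP//B3LYP-D3(BJ)/def2-SVP in the gas phase. As for where the step ends, the blind forecast of -18.0 kcal/mol for the reaction energy in electronic energy between the separate, relaxed molecules of the two sides at ωB97M-V/def2-TZVP//B3LYP-D3(BJ)/def2-SVP in the gas phase came out 18.7 kcal/mol too high.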